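How high is the barrier when this amide turns? That was your question, and the answer lies at the end of a short walk that begins at the drawing: `C1[CH2:5][N:7]([CH2:3]c2cc(-c3ccc(OC)c(c3)OC)cc(c2S1)OC)[C:2](=[O:4])[CH2:1][CH3:6]`.

The moving part is C2-N7. No bond forms or breaks, and start and end are drawn alike. The step is a rotation about the bond from carbon to nitrogen of a tertiary amide. On the carbon side, C2 carries the carbonyl oxygen O4 and an ethyl group, made of C1 and its methyl carbon C6. On the nitrogen side, N7 belongs to a ring that also holds a sulfur atom and shares an edge with a benzene ring. Two different methylene groups flank N7. C3 leads straight to the benzene ring, and C5 leads through a further methylene group to sulfur. The methoxy and dimethoxyphenyl groups sit on the benzene ring, away from the turning bond.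

The drawing leaves several questions open. Which ring carbon lies on the side of O4 at each end, and how do C3 and C5 pass the carbonyl? Does C2-N7 stretch on the way up? Does N7 stay in one plane with its neighbours, or fold? Does the ethyl group hold still or swing? And what does the top cost?

Both geometries and energies were produced by OrbMol v2, a neural network potential. Take the ring carbons first. C3 and C5 trade places: C3 is on the side of O4 in the first minimum, C5 in the second minimum. At the saddle point C3 and C5 straddle the carbonyl plane and lean toward O4. The torsion O4-C2-N7-C5 reads 64° at the saddle point, against about 165° in the first minimum and about 0° in the second minimum. At the saddle point the torsion O4-C2-N7-C3 comes to -62°; it is about 10° in the first minimum and about -175° in the second minimum.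

Now look at the bond itself. C2-N7 is 1.37 Å in the first minimum, 1.44 Å at the saddle and 1.37 Å in the second minimum. The total of the bond angles around N7 moves from 355° through about 335° at the saddle to 360°. In the first minimum C2-O4 is 1.22 Å, at the transition state 1.20 Å, in the second minimum 1.22 Å.

OrbMol v2 stands in for ωB97M-V/def2-TZVPD. Next comes the ethyl group. C2-C1 stands at 1.50 Å in the transition state, against 1.52 Å in the first minimum and 1.52 Å in the second minimum. C1-C2 turns as well on the way. The dihedral angle C6-C1-C2-O4 is about 0° in the first minimum, -1° at the transition state and about 90° in the second minimum.

Now for your number. Counting starts at the starting minimum, with gas-phase electronic energy, unless noted. The path passes over a saddle point 15.5 kcal/mol above the start in electronic energy, and the thermal correction gives a barrier of 14.8 kcal/mol in free energy (298 K, one atmosphere, low modes treated after Grimme). A single initial conformer stands behind the barrier.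

The same saddle stands at 14.1 kcal/mol in electronic energy for the reverse step. The step ends 1.4 kcal/mol above its start in electronic energy. In free energy at 298 K the end lies at 1.0 kcal/mol against the start. Just one of the two ways over the top was followed.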